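Groups at the reacting atoms first, as drawn. The azide `Clc1cccc([N:6]=[N+:5]=[N-:9])c1` is a chain of three nitrogens, N6, N5 and N9. N6 carries a benzene ring with a chlorine meta to it, N5 in the middle has the formal plus charge, and N9 at the end has the formal minus charge and carries no substituent. The alkene `NC(=O)[CH:8]=[CH2:7]` is acrylamide: C8 holds one hydrogen and a primary amide group, attached through the carbonyl carbon, and C7 is the unsubstituted methylene end. The two partners give `NC(=O)[C@H:8]1[N:6](c2cccc(Cl)c2)[N:5]=[N:9][CH2:7]1`. The step drawn here, read from left to right, is a 1,3-dipolar cycloaddition of an azide to an alkene.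

Now the bonds, read off the labels. Two bonds form: N6-C8 joins the aryl-bearing nitrogen to the amide-bearing carbon, and N9-C7 joins the unsubstituted end nitrogen to the methylene end. C8-C7 drops to a single bond, and N6-N5 drops to a single bond. N9-N5 is drawn double on both sides of the arrow, so the drawing shows no change there.

What is new in the product is a five-membered ring, running C8, N6, N5, N9, C7 and back to C8. N6 bears the aryl ring and has single bonds to N5 and C8. C8 bears the amide group and one hydrogen, and it is a stereocentre, drawn with one configuration. C7 is now a ring methylene bonded to N9. The formal charges are gone, and N5 and N9 are neutral.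

On geometries from B3LYP-D3(BJ)/def2-SVP throughout: electronic energies in the gas phase, with barriers from the separated molecules. From B3LYP/def2-SVP to B3LYP-D3(BJ)/def2-SVP this step's barrier goes from 18.7 kcal/mol to 11.0 kcal/mol: by -7.7 kcal/mol. Of its class 443 steps are computed alike: for them that move has a median of -7.8 kcal/mol, and eight of ten lie between -9.4 kcal/mol and -6.3 kcal/mol: this step lies inside that span. In eight of ten or more of these steps the class's median, added to the barrier at B3LYP/def2-SVP, gave the barrier at B3LYP-D3(BJ)/def2-SVP to within 1.6 kcal/mol: on a next step of the class computed alike allow for that much. Held against this step: the sum, 10.9 kcal/mol, lies 0.1 kcal/mol from the barrier at B3LYP-D3(BJ)/def2-SVP, 11.0 kcal/mol: inside the allowance.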